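`O=[C:6]1[C@H:4]2[CH:1]=[C:9](C(F)(F)F)[C@@H:3]([O:11]1)[CH:8]=[C:10]2C(F)F>>O=[C:6]=[O:11].FC(F)[c:10]1[cH:4][cH:1][c:9](C(F)(F)F)[cH:3][cH:8]1`

`O=[C:6]1[C@@H:4]2[CH:1]=[C:9](c3ccccc3)[C@H:3]([O:11]1)[CH:8]=[C:10]2C(F)F>>O=[C:6]=[O:11].FC(F)[c:10]1[cH:4][cH:1][c:9](-c2ccccc2)[cH:3][cH:8]1`

Taken from left to right as drawn, the one reaction is a retro-Diels-Alder loss of carbon dioxide from the bicyclic adduct of a 2-pyrone and an alkyne and so is the other.

The group on C9 is what changes from one member to the other: the trifluoromethyl member carries a trifluoromethyl group there, the phenyl member a phenyl group. The left-hand side of each reaction is one bicyclic molecule, a six-membered carbon ring spanned by a lactone bridge. That bridge runs from C3 through O11 and C6 to C4, and C6 also carries the carbonyl oxygen. The right-hand side of each reaction is two molecules: carbon dioxide, built from C6, O11 and the carbonyl oxygen, and a benzene ring, which holds the ring carbons C1, C3, C4, C8, C9 and C10 and has the difluoromethyl group on C10, opposite C9. In both members two bonds break, C4-C6 and C3-O11, and no pair of atoms is bonded on the right-hand side that is unbonded on the left-hand side. O11-C6 rises to a double bond. C4-C1, C4-C10, C9-C3 and C3-C8, single bonds on the left-hand side, gain double-bond character. C1-C9 and C10-C8, drawn double on the left-hand side, are bonds of the benzene ring on the right-hand side. The changed group sits next to an atom whose bond breaks: C9 is joined to C3, an end of C3-O11. C9 is two bonds from C4, by way of C1. On the right-hand side the group stands on the same carbon, now a ring atom of the benzene ring, between C1 and C3.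

Lower means more negative or less positive, and a lower member is named only where the two differ by more than 1.0 kcal/mol; neither kind of energy has structures of its own: structures and harmonic frequencies are those of B3LYP-D3(BJ)/def2-SVP; for both members the reaction energy is taken between the separate, relaxed molecules of the two sides, right-hand side less left-hand side; the level B3LYP-D3(BJ)/def2-SVP and the gas phase are common to the four reaction energies; the conditions behind a free energy are an ideal gas at 1 atm for each molecule, and 298.15 K; two product molecules have more free motion than the one reactant had, and only the free energy counts that gain of entropy. The reaction energies in electronic energy are -47.8 kcal/mol (the trifluoromethyl member) and -46.2 kcal/mol (the phenyl member): a difference of 1.6 kcal/mol, and the trifluoromethyl member lies lower. For the reaction energy in free energy the calculation returns -62.0 kcal/mol for the trifluoromethyl member and -59.9 kcal/mol for the phenyl member: the trifluoromethyl member is lower in reaction energy by 2.1 kcal/mol. Run the phenyl member's reaction forwards and the trifluoromethyl member's backwards, on paper: the energy of that exchange is the phenyl member's reaction energy less the trifluoromethyl member's. From electronic energy to free energy, -14.2 kcal/mol is the shift of the trifluoromethyl member's reaction energy and -13.7 kcal/mol that of the phenyl member's; with its sign, the difference is +1.6 kcal/mol before and +2.1 kcal/mol after the change, 0.5 kcal/mol apart. For 326 pairs from 245 reactions of the class, the median shift of a reaction energy is 13.4 kcal/mol in size, the median change of a difference 0.4 kcal/mol; eight in ten differences change by 0.8 kcal/mol or less; for the 247 pairs that can be ranked in electronic energy, the ranking in free energy is the same in 213, reversed in none and too close to call in 34; this pair is part of that count. If a further pair from the class is to be judged, the difference in electronic energy is kept as the estimate in free energy, with 0.8 kcal/mol either way covering eight cases out of ten; the ranking is kept in 213 of 247 ranked pairs; the 0.4 kcal/mol of a difference compares with 13.4 kcal/mol for a reaction energy on its own: at least double; whether the harmonic treatment is right in itself, these counts do not say. Held against that rule, this pair's difference changes by 0.5 kcal/mol, within the rule's 0.8 kcal/mol; in electronic energy as in free energy, the lower reaction energy belongs to the trifluoromethyl member.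

How often such an estimate holds was counted on some computed cases of the class; for further cases it may hold less often.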